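Which bonds change in the step `O=C(c1cc(Cl)cc(Cl)c1)N(CC)Cc1cc(c[c:5]c1N(C(c1ccccn1)=O)C[CH:4]=[CH2:9])Cl>>C(N(C(=O)c1cc(Cl)cc(Cl)c1)Cc1c2N(C[CH:4][CH2:9][c:5]2cc(Cl)c1)C(c1ncccc1)=O)C`, how do they look at the transition state, and how high is its barrier?

C9-C5 has to form, and C9-C4 becomes single; as drawn, no bond breaks. Read left to right, the step is a six-membered ring closure by an aryl radical on an allyl group. C5 is the ring carbon that carries the unpaired electron in the reactant, and it stands next to the ring carbon bearing an amide nitrogen. That nitrogen also carries the allyl group and a pyridine carbonyl group. C4 is the inner alkene carbon of the allyl group, and C9 is its terminal methylene end. On the other side of the nitrogen-bearing ring carbon sits a methylene group, which links the ring to a second amide nitrogen with an ethyl group and a dichlorobenzoyl group. In the product, the unpaired electron is drawn on C4.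

The allyl double bond appears with C9-C4 of length 1.32 Å at the reactant end. How close do C9 and C5 come at the saddle point, and what does C9-C4 look like there? The computed structure shows C9-C5 of length 2.34 Å at the saddle point and C9-C4 measuring 1.34 Å in the transition structure. The closed ring carries C9-C5 of length 1.51 Å in the path's last minimum and C9-C4 measuring 1.49 Å at the product end of the path.

How high does the barrier lie, and where does the step finish? For the energies, gas-phase free energy (low modes treated after Grimme, at 298 K and 1 atm) is meant, counted from the reactant-side minimum. Both energies and geometries were taken from the neural network potential OrbMol v2. The calculation returns a barrier of 4.6 kcal/mol. For the step as a whole it gives a -39.2 kcal/mol reaction energy, between the path's two minima. The barrier belongs to a single starting conformer. The potential mimics ωB97M-V in def2-TZVPD.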